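`C[C@@H:4]1[C:2](=O)[O:5][CH2:7][CH:3]=[C:9]1C(F)(F)F>>C/[CH:4]=[C:9](/C(F)(F)F)[CH:3]=[CH2:7].O=[C:2]=[O:5]`

`C[C@H:4]1[C:2](=O)[O:5][CH2:7][CH:3]=[C:9]1F>>C/[CH:4]=[C:9](/F)[CH:3]=[CH2:7].O=[C:2]=[O:5]`

As drawn, from left to right, either reaction is a retro-hetero-Diels-Alder loss of carbon dioxide from a 3,6-dihydro-2-pyranone to a diene.

Both reactions share one skeleton. Each reactant is a six-membered lactone with one ring oxygen, one ring carbonyl carbon, one carbon-carbon double bond and a methyl branch. C2 carries the carbonyl oxygen outside the ring and is bonded to O5 and C4. From O5 the ring runs on to the methylene carbon C7, then to C3 and C9, which share the double bond, and then to C4, which carries the methyl group and closes the ring to C2. Two bonds break, C4-C2 and C7-O5, and no bond forms between atoms that were apart. In the same step, C4-C9 rises to a double bond, C3-C7 rises to a double bond, O5-C2 rises to a double bond and C9-C3 drops to a single bond. One product is carbon dioxide, built from C2, O5 and the carbonyl oxygen. The other is an open-chain diene whose carbons run C4, C9, C3, C7, with the methyl group on C4 and a methylene end at C7. The trifluoromethyl member has a trifluoromethyl group on C9, and the fluoro member has a fluorine atom there. C9 stands next to C4, where C4-C2 breaks, and two bonds from C7, where C7-O5 breaks.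

Two barriers that lie 1.0 kcal/mol or less apart count as too close to call; a barrier means, for both members, the height above the reactant at its lowest located minimum; the barriers are told in electronic energy, in the gas phase; one set of geometries, from B3LYP-D3(BJ)/def2-SVP, serves both levels. The trifluoromethyl member's barrier stands at 47.8 kcal/mol and the fluoro member's at 41.7 kcal/mol at B3LYP-D3(BJ)/def2-SVP: the fluoro member has the lower one, by 6.1 kcal/mol. The trifluoromethyl member comes to a barrier of 44.7 kcal/mol at B3LYP-D3(BJ)/def2-TZVP, the fluoro member to one of 38.4 kcal/mol: the fluoro member has the lower one, by 6.3 kcal/mol. Between B3LYP-D3(BJ)/def2-SVP and B3LYP-D3(BJ)/def2-TZVP the two barriers move by -3.1 kcal/mol (the trifluoromethyl member) and -3.3 kcal/mol (the fluoro member): the gap (the fluoro member's barrier less the trifluoromethyl member's) goes from -6.1 kcal/mol to -6.3 kcal/mol and so moves by 0.2 kcal/mol. Across 387 counted pairs of 306 reactions in this class, by size, the median move is 3.0 kcal/mol for a barrier and 0.4 kcal/mol for a gap, and eight gaps of ten move by 0.8 kcal/mol or less; counted over the 267 pairs whose gap is called at B3LYP-D3(BJ)/def2-SVP: the same order at B3LYP-D3(BJ)/def2-TZVP in 244, the other order in none, too close to call in 23; this pair is among those counted. As for a further pair of this class, carry the gap over from B3LYP-D3(BJ)/def2-SVP to B3LYP-D3(BJ)/def2-TZVP unchanged and allow 0.8 kcal/mol, which covers eight cases of ten; the barriers themselves move at least twice as far: 3.0 kcal/mol in the median against 0.4 kcal/mol; how true either level is lies outside these numbers. Worked on this pair: a move of 0.2 kcal/mol, within the 0.8 kcal/mol that eight of ten keep; the pair's order holds: the fluoro member has the lower barrier at B3LYP-D3(BJ)/def2-SVP and at B3LYP-D3(BJ)/def2-TZVP.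

How often such an estimate holds was counted on some computed cases of the class; for further cases it may hold less often.

The barriers are better taken from ωB97M-V/def2-TZVP, which on the same geometries gives 54.1 kcal/mol for the trifluoromethyl member and 47.0 kcal/mol for the fluoro member.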